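`C[N@@H+:5](c1ccc(Cl)cc1)[BH3-:1].O=[C:8]=[O:3]`

Question: how large is the barrier of this hydrogen-transfer step at each level of theory applied to its saddle point, and what does each change of level do to it?

Answer: start with the groups on the reacting atoms. N5 carries a methyl group, a phenyl ring with chlorine para to the nitrogen, the hydrogen H5 and the boron B1, and it bears a formal positive charge. B1 bears a formal negative charge and holds H1 and two further hydrogens. In the partner molecule, C8 stands between O3 and a second oxygen. The reaction as drawn is `C[N@@H+:5](c1ccc(Cl)cc1)[BH3-:1].O=[C:8]=[O:3]>>C[N:5](c1ccc(Cl)cc1)[BH2:1].O=[CH:8][OH:3]`.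

As drawn, from left to right, this step is a transfer of two hydrogens from an amine borane to carbon dioxide.

The drawing shows H1 leaving boron for carbon, and H5 leaving nitrogen for oxygen. So B1-H1 and H5-N5 break, while H1-C8 and H5-O3 form, and C8-O3 drops to a single bond. The methyl and aryl groups stay on N5, and two hydrogens stay on B1.

The saddle point and the minima on both sides were optimised at B3LYP-D3(BJ)/def2-SVP, and every other level is a single point on those structures. What follows is electronic energy at B3LYP-D3(BJ)/def2-SVP in the gas phase, with each barrier counted from the separated molecules, wherever nothing else is named.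

What does a change of level do to the barrier of this step? Two of the other levels differ from the geometry's own level in the basis set alone. For the one, going from B3LYP-D3(BJ)/def2-SVP to B3LYP-D3(BJ)/6-31G(d)//B3LYP-D3(BJ)/def2-SVP, in electronic energy in the gas phase, raises the barrier, counted from the separated molecules, by 2.6 kcal/mol. For the other, going from B3LYP-D3(BJ)/def2-SVP to B3LYP-D3(BJ)/def2-TZVP//B3LYP-D3(BJ)/def2-SVP, in electronic energy in the gas phase, raises the barrier, counted from the separated molecules, by 4.4 kcal/mol. The remaining level has another functional and keeps the basis set of the geometry's own level. Here, going from B3LYP-D3(BJ)/def2-SVP to ωB97X-D/def2-SVP//B3LYP-D3(BJ)/def2-SVP, in electronic energy in the gas phase, raises the barrier, counted from the separated molecules, by 3.5 kcal/mol.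

How high, then, is the barrier at each level? One set of structures, the saddle point and the minima on both sides as optimised at B3LYP-D3(BJ)/def2-SVP, gives a barrier in electronic energy above the separated molecules in the gas phase of 15.3 kcal/mol at B3LYP-D3(BJ)/def2-SVP, 17.9 kcal/mol at B3LYP-D3(BJ)/6-31G(d), 19.7 kcal/mol at B3LYP-D3(BJ)/def2-TZVP and 18.8 kcal/mol at ωB97X-D/def2-SVP.

Now the reaction energies, taken in the same order of levels. The step starts with a -2.7 kcal/mol reaction energy in electronic energy between the separate, relaxed molecules of the two sides at B3LYP-D3(BJ)/def2-SVP in the gas phase. Next comes a -2.1 kcal/mol reaction energy in electronic energy between the separate, relaxed molecules of the two sides at B3LYP-D3(BJ)/6-31G(d)//B3LYP-D3(BJ)/def2-SVP in the gas phase. The third entry is a -1.6 kcal/mol reaction energy in electronic energy between the separate, relaxed molecules of the two sides at B3LYP-D3(BJ)/def2-TZVP//B3LYP-D3(BJ)/def2-SVP in the gas phase. The series closes with a -2.4 kcal/mol reaction energy in electronic energy between the separate, relaxed molecules of the two sides at ωB97X-D/def2-SVP//B3LYP-D3(BJ)/def2-SVP in the gas phase.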